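Look at the drawing and read off which groups sit on or next to the reacting atoms: `[BH3-:5][NH3+:8].COC(OC)/[CH:9]=[N:1]/C>>[BH2:5][NH2:8].COC(OC)[CH2:9][NH:1]C`. The step drawn here, read from left to right, is a transfer of two hydrogens from an amine borane to an imine. What do you see in the amine borane? B5 carries three hydrogens, H5 among them, and a formal minus charge. Its neighbour N8 also carries three hydrogens, H8 among them, and a formal plus charge. Which of these six hydrogens take part? Just two: H5 on boron and H8 on nitrogen. Now turn to the imine. C9 and N1 are joined by a double bond. N1 bears a methyl group. C9 bears one hydrogen and an acetal carbon, and that acetal carbon holds two methoxy groups, which puts both oxygens one atom away from C9. No oxygen carries a label, and neither does the methyl group.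

How many bonds are involved? Count them from the labels: two bonds must form and two must break. H8 leaves nitrogen N8 for nitrogen N1, so H8-N8 breaks and H8-N1 forms. H5 leaves boron for carbon, so B5-H5 breaks and H5-C9 forms. C9-N1 drops to a single bond. What is new in the products? N1 now bears a hydrogen beside its methyl group, and C9 bears two hydrogens beside the acetal carbon: you have a secondary amine with both methoxy groups in place. B5 and N8 now bear two hydrogens each, and the drawing shows neither of them with a formal charge. Barriers from the separated molecules, in electronic energy, in the gas phase, on geometries optimised at B3LYP-D3(BJ)/def2-SVP. At B3LYP-D3(BJ)/def2-SVP this step's barrier is 3.4 kcal/mol, at B3LYP-D3(BJ)/def2-TZVP 9.5 kcal/mol: a move by +6.1 kcal/mol. The class's own record, 44 steps computed alike: a median move of +4.4 kcal/mol, eight of ten from +4.1 kcal/mol to +5.1 kcal/mol: this step lies over the upper end of that span. Add the class's median to a barrier at B3LYP-D3(BJ)/def2-SVP: in eight of ten or more of these steps the sum lay within 0.7 kcal/mol of the barrier at B3LYP-D3(BJ)/def2-TZVP; on a next step of the class allow for as much. Tried on this step: 7.8 kcal/mol expected, 9.5 kcal/mol found at B3LYP-D3(BJ)/def2-TZVP: off by 1.7 kcal/mol, outside the allowance.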